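In `CC(C)(C)/[CH:8]=[CH:6]\[CH2:2][N:5]=[N+:1]=[N-:3]>>CC(C)(C)[C@H:8]([CH:6]=[CH2:2])[N:3]=[N+:1]=[N-:5]` the bond to be made is N3-C8 and the bond to be broken is N5-C2. The step drawn here, read from left to right, is a [3,3]-sigmatropic shift of an allylic azide (Winstein rearrangement). The reactant is a cis-disubstituted alkene whose two alkene carbons, C8 and C6, each bear one hydrogen. C8 carries a tert-butyl group, and C6 carries the methylene carbon C2. This methylene carbon holds the azide group through N5. The azide chain runs from N5 through the central N1, which bears the formal positive charge, to the terminal N3, which bears the formal negative charge. N3 bonds to C8, the tert-butyl end of the allyl unit, and C2 is released from N5. C2-C6 rises to a double bond and C6-C8 drops to a single bond. The product has a terminal vinyl group made of C6 and C2. C8 is now a stereocentre bearing hydrogen, the tert-butyl group, the vinyl group and the azide group through N3, with N5 as the terminal azide atom. Geometries from B3LYP-D3(BJ)/def2-SVP; on them electronic energies in the gas phase, barriers from the reactant at its lowest located minimum. From B3LYP-D3(BJ)/def2-SVP to ωB97M-V/def2-TZVP this step's barrier goes from 24.3 kcal/mol to 26.4 kcal/mol: by +2.1 kcal/mol. Eight of ten of the 71 steps of its class computed alike show a move between +2.1 kcal/mol and +3.3 kcal/mol, with a median of +2.5 kcal/mol: this step lies at the lower edge of that span. What to allow for on a next step of this class computed alike: 0.8 kcal/mol around the barrier at B3LYP-D3(BJ)/def2-SVP with the class's median added, as in eight of ten or more of these steps. This step itself: 24.3 kcal/mol at B3LYP-D3(BJ)/def2-SVP against 26.4 kcal/mol at ωB97M-V/def2-TZVP, 2.1 kcal/mol apart; with the median added 26.8 kcal/mol, 0.4 kcal/mol apart: within the allowance. This step is itself among the 71 steps counted.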